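Which bonds have to be made, and which broken, in `C[N+:1](=[CH2:3])[N-:4]C(=O)C(F)(F)F.Cl[C:9]#[CH:2]>>C[N:1]1[CH2:3][C:9](Cl)=[CH:2][N:4]1C(=O)C(F)(F)F`? The step drawn here, read from left to right, is a 1,3-dipolar cycloaddition of an azomethine imine to an alkyne. You make two new bonds: C3-C9 and N4-C2. Is any bond lost outright? No: two others only lose bond order as drawn. C3-N1 drops to a single bond, and the triple bond C9-C2 drops to a double bond. What sits at the reacting atoms? Start with `[CH2:3]=[N+:1](C)[N-:4]C(=O)C(F)(F)F`. C3 is a methylene end with two hydrogens. N1 carries a methyl group and the formal positive charge. N4, bonded to N1, carries the formal negative charge and a trifluoroacetyl group. In the alkyne `[CH:2]#[C:9]Cl`, C9 bears the chlorine and C2 a hydrogen. What is new in `C[N:1]1[CH2:3][C:9](Cl)=[CH:2][N:4]1C(=O)C(F)(F)F`? You get a five-membered ring of N1, C3, C9, C2 and N4, with both nitrogens now neutral. C9 now bears C3 beside its chlorine, and C2 bears N4 beside its hydrogen.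

On geometries from B3LYP-D3(BJ)/def2-SVP throughout: electronic energies in the gas phase, with barriers from the separated molecules. At M06-2X/def2-TZVP this step's barrier is 14.5 kcal/mol, at ωB97M-V/def2-TZVP 13.5 kcal/mol: a move by -1.0 kcal/mol. Over 54 steps of the class, computed alike, that change has a median of -0.8 kcal/mol; its middle eight tenths run from -1.3 kcal/mol to -0.4 kcal/mol: this step lies inside that span. The rule to carry over to a next step of this class computed alike: barrier at M06-2X/def2-TZVP plus the class's median gives the barrier at ωB97M-V/def2-TZVP, within 0.5 kcal/mol for eight of ten or more of the steps counted. This step's own two misses: 1.0 kcal/mol with nothing added, 0.2 kcal/mol with the median added (13.7 kcal/mol against 13.5 kcal/mol); the second is within the allowance. This step is itself among the 54 steps counted.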